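In `C/[N:8]=[N+:7](\C)[N-:6]c1ccc(Br)cc1` three nitrogens stand in a chain. N6 carries the formal negative charge and the para-bromophenyl ring, N7 carries a methyl group and the formal positive charge, and N8 carries a methyl group and a double bond to N7. In `Br[C:3]#[CH:4]` a triple bond joins C3, which bears the bromine, to C4, which bears hydrogen. The two ends of the nitrogen chain can close onto the two alkyne carbons in two ways, and each way gives a ring of five atoms. On path 1, N8-C4 and N6-C3 form, giving `C[N:8]1[CH:4]=[C:3](Br)[N:6](c2ccc(Br)cc2)[N:7]1C`, with the aryl-bearing N6 bonded to the bromine-bearing carbon. On path 2, N8-C3 and N6-C4 form, giving `C[N:8]1[C:3](Br)=[CH:4][N:6](c2ccc(Br)cc2)[N:7]1C`, with the aryl-bearing N6 bonded to the hydrogen-bearing carbon. In each product C3 and C4 are joined by a double bond, and N8-N7 drops to a single bond.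

The forecaster assumed that the dipole's occupied orbital meeting the alkyne's empty orbital would control the reaction. It reasoned that the aryl ring on N6 would delocalize the anionic charge and that N8 would be the more nucleophilic end. The forecaster argued that the bromine lone pairs would push electron density onto C3 and that C4 would be the more electrophilic carbon, but this argument is probably mistaken, since such lone-pair donation pushes density toward the far carbon, C4. The forecaster thought that lone-pair repulsion with bromine would weaken the leading interaction on path 2. The forecaster expected that the match of N8 with C4 and N6 with C3 would give path 1 the lower barrier. The level is ωB97M-V/def2-TZVP//B3LYP-D3(BJ)/def2-SVP in the gas phase and the energies are given in electronic energy, unless something else is named; a barrier is counted from the separated molecules. The blind forecast that path 1 would have the lower barrier does not hold: the barrier in electronic energy above the separated molecules at ωB97M-V/def2-TZVP//B3LYP-D3(BJ)/def2-SVP in the gas phase on path 2, 15.1 kcal/mol, and that on path 1, 15.2 kcal/mol, are about the same.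

The transition state of each path holds the reacting atoms in a ring of five atoms. For the two new bonds of path 1, N6-C3 at the transition state of path 1, 2.34 Å, is longer than N8-C4, 2.03 Å. Bond orders are Wiberg bond orders in the IAO basis, at B3LYP-D3(BJ)/def2-SVP. On that same path, N8-C4 stands at 34% of its change in bond order at the transition state of path 1, and N6-C3 stands at 24% of its change in bond order. For the two new bonds of path 2, N8-C3 at the transition state of path 2, 2.11 Å, is shorter than N6-C4, 2.22 Å. In bond order, N8-C3 stands at 32% of its change in bond order at the transition state of path 2, and N6-C4 stands at 29% of its change in bond order. At the transition state of path 2, N8-C3 and N6-C4 are about equally far along. Seen along the whole reaction coordinate, the transition state is early in both paths.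

Now the two barriers stand side by side: the barrier in electronic energy above the separated molecules at ωB97M-V/def2-TZVP//B3LYP-D3(BJ)/def2-SVP in the gas phase of path 1 and that of path 2 lie 0.1 kcal/mol apart, which counts as about the same. Path 2 and path 1 lie too close to name a winner. The two products carry the bromine on different ring carbons, and for these end points the reaction energy in electronic energy between the separate, relaxed molecules of the two sides at ωB97M-V/def2-TZVP//B3LYP-D3(BJ)/def2-SVP in the gas phase on path 1, -60.4 kcal/mol, is higher than that on path 2, -61.9 kcal/mol. Turning to the level of the geometries, the barrier in electronic energy above the separated molecules at B3LYP-D3(BJ)/def2-SVP in the gas phase on path 2, 11.3 kcal/mol, and that on path 1, 11.1 kcal/mol, are about the same.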